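What becomes of this diazo compound when its chain closes up, and how do the two sides of the step differ?

Start with the drawing, which is all you need for now: `CC[C:9](/[CH:7]=[N:3]/C(C)(C)C)=[N+:1]=[N-:8]>>CC[c:9]1[cH:7][n:3](C(C)(C)C)[n:8][n:1]1`. As drawn, from left to right, this step is a ring closure of an alpha-diazoimine to a 1,2,3-triazole.

On the left stands one open-chain molecule, `CC[C:9](/[CH:7]=[N:3]/C(C)(C)C)=[N+:1]=[N-:8]`. An ethyl group sits on C9, the carbon of the diazo unit. A tert-butyl group sits on N3, the imine nitrogen, and C7, the imine carbon, carries one hydrogen. C7 is bonded to C9, so the imine and the diazo unit stand side by side. N1, the inner diazo nitrogen, bears the formal plus charge. N8, the outer one, bears the formal minus charge and carries no substituent.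

On the right stands one molecule again, `CC[c:9]1[cH:7][n:3](C(C)(C)C)[n:8][n:1]1`, with a five-membered ring of three nitrogens and two carbons and no formal charges. Going round the ring, the atoms are C9, C7, N3, N8 and N1. The new bond is N3-N8, which joins the imine nitrogen to the outer diazo nitrogen and closes the ring. No bond is lost outright. Written with localised bonds, the product has N3-C7 dropped to a single bond. In the same drawing, C7-C9 rises to a double bond and N1-C9 drops to a single bond.

For both reaction energies the reactant side's energy is taken off the product side's: a difference between the reactant and the product, each at its lowest located minimum; in this class one molecule becomes another; the geometries, the harmonic frequencies and the energies all come from one level, B3LYP-D3(BJ)/def2-SVP in the gas phase; 298.15 K, every species an ideal gas at 1 atm; the entropy term means minus the temperature times the entropy of the product side less that of the reactant side, so lost entropy shows as a plus. This step's reaction energy: -23.7 kcal/mol in electronic energy, -20.7 kcal/mol in free energy; the correction is +3.0 kcal/mol. As many molecules come out as went in, so free motion is neither won nor lost to speak of: the entropy term alone comes to +1.6 kcal/mol; what is left of the correction, +1.4 kcal/mol, is zero-point energy and thermal enthalpy. Taking every class together, over 17,607 computed steps in which one molecule becomes another, none larger than 26 non-hydrogen atoms, the median correction is +0.1 kcal/mol, four in five from -1.6 kcal/mol to +3.1 kcal/mol; for a step whose class is not counted, that gives the rule by the count of molecules: the electronic reaction energy as it stands, margin 3.0 kcal/mol. For the 92 steps counted in this class alone the correction has a median of +3.1 kcal/mol and spans +2.3 kcal/mol to +3.7 kcal/mol in four cases of five; this step's own correction lies inside that range. The reaction energy in free energy of a further step of this class is estimated as its electronic reaction energy plus 3.1 kcal/mol, the margin being 0.8 kcal/mol (that range's widest reach from the median: at least four in five of the counted corrections are inside that margin); a margin here is on the correction alone, not on the reaction energy's own accuracy. This step by the count of molecules: -23.7 kcal/mol unchanged, against -20.7 kcal/mol from the calculation, a gap of 3.0 kcal/mol, inside the count's margin of 3.0 kcal/mol. By the class's median, -23.7 kcal/mol plus 3.1 kcal/mol, the estimate for this step is -20.6 kcal/mol: a gap of 0.1 kcal/mol to the computed -20.7 kcal/mol, inside the class's margin of 0.8 kcal/mol; of the two the class's rule lands nearer.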